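I look at the step as drawn: `c1ccc([CH:6]=[N+:5]=[N-:4])cc1.C[C:1]#[C:7]CO>>C[C:1]1=[C:7](CO)[N:4]=[N:5][C@H:6]1c1ccccc1`. The forecaster thought at once of the phenyl group on C6. It reasoned that this group would delocalize the negative charge on the carbon end of the dipole and raise the barrier somewhat. It judged that C6 would be the softer, more nucleophilic end.

The step drawn here, read from left to right, is a 1,3-dipolar cycloaddition of a diazo compound to an alkyne. Partner A is `[N-:4]=[N+:5]=[CH:6]c1ccccc1`, which bears N4, N5 and C6, and partner B is `C[C:1]#[C:7]CO`, which bears C1 and C7.

I read the structures before going on. C1 carries the methyl group. C7 carries the hydroxymethyl group. C6 carries the phenyl group and one hydrogen. C6-C1 forms. N4-C7 forms. C6-N5 drops to a single bond. C1-C7 drops from a triple to a double bond. The product holds a five-membered ring with C1, C7, N4, N5 and C6 in it. That much is certain from the drawing.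

Back to the forecaster. It judged the alkyne to be unactivated, with neither of its groups strongly withdrawing or donating. It reasoned that orbital overlap between the dipole carbon and the alkyne would govern the pairing. The carbon-carbon contact should therefore lead. The forecaster expected C6-C1 to be considerably more developed at the saddle point than N4-C7, which would form mostly beyond it. It guessed a distance for each forming bond, with C6-C1 the shorter one. Because the alkyne was unactivated and the dipole stabilized by phenyl, the forecaster expected a barrier above that of a diazoalkane with an electron-poor alkyne. It reasoned that a strongly exothermic step with both forming bonds still long would have an early transition state.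

Now the calculation. The path runs in one stage, and the saddle point has a single imaginary frequency of 449i cm-1.

I take the carbon-carbon contact now. The optimised saddle point has C6-C1 at 2.25 Å at the transition state. The forecast of 2.20 Å for C6-C1 turned out 0.05 Å too short, which counts as a hit.

The other contact is next, with N4-C7 at 2.29 Å. The forecast of 2.55 Å for N4-C7 turned out 0.26 Å too long.

For scale, I set beside them C6-C1 at 1.51 Å at the product end of the path and N4-C7 at 1.43 Å.

How far have the bonds come? The charges are IAO charges and the bond orders are of Wiberg's kind, in the IAO basis, at B3LYP-D3(BJ)/def2-SVP. The saddle point shows C6-C1 with a bond order of 0.29 at the transition state and N4-C7 with a bond order of 0.26. Among the bonds inside the two partners, I read C6-N5 with a bond order of 1.26, C1-C7 with a bond order of 2.47 and N4-N5 with a bond order of 2.25. C6-C1 has made 30% of its change in bond order, and N4-C7 has made 24% of its change in bond order. These bonds are more evenly developed than the forecaster expected. The two forming bonds have made 27% of their change in bond order on average. The blind forecast that the transition state would be early holds: the transition state is early.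

Which orbital pair stands closer? The gap from the HOMO of partner A to the LUMO of partner B at B3LYP-D3(BJ)/def2-SVP, 6.3 eV, is larger than the gap from the HOMO of partner B to the LUMO of partner A at B3LYP-D3(BJ)/def2-SVP, 5.3 eV. I check the charge next. Partner A has given up 0.07 e of charge at the transition state, and partner B has taken up 0.07 e of charge at the transition state.

Now the energy, and I fix the terms for it. Unless something else is named, barriers are counted from the separated molecules and given in electronic energy, in the gas phase, at M06-2X/def2-TZVP//B3LYP-D3(BJ)/def2-SVP.

What does it cost to reach the saddle point? Here the 19.2 kcal/mol of electronic energy to distort partner A, the 11.7 kcal/mol of electronic energy to distort partner B and the electronic interaction energy of -18.5 kcal/mol between them add up to the barrier of 12.4 kcal/mol in electronic energy above the separated molecules at B3LYP-D3(BJ)/def2-SVP in the gas phase.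

The step as a whole carries a reaction energy that comes to -48.1 kcal/mol in electronic energy between the separate, relaxed molecules of the two sides at M06-2X/def2-TZVP//B3LYP-D3(BJ)/def2-SVP in the gas phase.

One question remains: how high is the barrier? Level after level on the same structures (the saddle point and the minima on both sides, from B3LYP-D3(BJ)/def2-SVP), the barrier in electronic energy above the separated molecules in the gas phase reads 12.4 kcal/mol at B3LYP-D3(BJ)/def2-SVP, 19.2 kcal/mol at B3LYP/6-31G(d), 10.5 kcal/mol at B3LYP-D3(BJ)/6-31G(d), 16.6 kcal/mol at ωB97X-D/6-311+G(d,p) and 18.7 kcal/mol at M06-2X/def2-TZVP. The blind forecast of 19.0 kcal/mol for the barrier in electronic energy above the separated molecules at M06-2X/def2-TZVP//B3LYP-D3(BJ)/def2-SVP in the gas phase turned out 0.3 kcal/mol too high, which counts as a hit.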